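`CS[C:3](C)=[CH2:2].C[C:4](=[O:10])[O:1][OH:6]`

Three bonds have to be made: C2-O6 forms, C3-O6 forms, and H6-O10 forms. Two have to go: O6-H6 breaks and O6-O1 breaks. The alkene is `CS[C:3](C)=[CH2:2]`, the peracid `C[C:4](=[O:10])[O:1][OH:6]`. O6 is the outer oxygen of the peracid, and it ends up bridging C2 and C3 in the three-membered ring of `CS[C@:3]1(C)[CH2:2][O:6]1`. H6 passes from O6 to the carbonyl oxygen O10, and what remains of the peracid is `C[C:4]([OH:10])=[O:1]`. As drawn, C2-C3 drops to a single bond, C4-O10 drops to a single bond, and O1-C4 rises to a double bond.

How high is the saddle point of this step, and in which kind of energy is that height counted? A convention is needed at this point: what follows is electronic energy at ωB97M-V/def2-TZVP on geometries from B3LYP-D3(BJ)/def2-SVP in the gas phase wherever nothing else is named, with each barrier counted from the separated molecules.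

What is the bare climb? For the saddle point the calculation finds a barrier of 20.6 kcal/mol in electronic energy above the separated molecules at ωB97M-V/def2-TZVP//B3LYP-D3(BJ)/def2-SVP in the gas phase.

What does the zero-point energy do to it? Here going from electronic energy to electronic energy with zero-point energy at B3LYP-D3(BJ)/def2-SVP in the gas phase moves the barrier, counted from the separated molecules, by 0.0 kcal/mol, which counts as about the same.

And the thermal terms that lead to the enthalpy? For these, going from electronic energy to enthalpy at B3LYP-D3(BJ)/def2-SVP in the gas phase moves the barrier, counted from the separated molecules, by 0.1 kcal/mol, which counts as about the same.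

What is the free energy of activation? The free energy of activation is the free energy of the saddle point counted from that of the starting molecules, the quantity that enters a rate constant. In the harmonic treatment, going from electronic energy to free energy (harmonic, 1 atm) at B3LYP-D3(BJ)/def2-SVP in the gas phase raises the barrier, counted from the separated molecules, by 10.8 kcal/mol. The computed result is a barrier of 31.3 kcal/mol in free energy (harmonic, 1 atm) above the separated molecules at ωB97M-V/def2-TZVP//B3LYP-D3(BJ)/def2-SVP in the gas phase.

What happens when the low modes are treated after Grimme? With that treatment the saddle point has a barrier of 32.7 kcal/mol in free energy (low modes after Grimme, 1 atm) above the separated molecules at ωB97M-V/def2-TZVP//B3LYP-D3(BJ)/def2-SVP in the gas phase.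

One question is left: what does the standard state do? With the low modes after Grimme, the calculation yields a barrier of 30.8 kcal/mol in free energy (low modes after Grimme, 1 M) above the separated molecules at ωB97M-V/def2-TZVP//B3LYP-D3(BJ)/def2-SVP in the gas phase. With harmonic modes throughout, the step has a barrier of 29.5 kcal/mol in free energy (harmonic, 1 M) above the separated molecules at ωB97M-V/def2-TZVP//B3LYP-D3(BJ)/def2-SVP in the gas phase.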